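Look at the left side of `CO[CH:9]=[C:8]=O.COC(C)=[C:2]=[O:7]>>CO/C(C)=[C:2]1/[C@H:9](OC)[C:8](=O)[O:7]1`. On C9 we see a methoxy group and one hydrogen, and C9 is double-bonded to C8, which carries a terminal oxygen. In the second molecule C2 is double-bonded to O7 and also to a carbon that bears a methyl group and a methoxy group. Each molecule has two double bonds in a row.

The step drawn here, read from left to right, is a [2+2] cycloaddition of two ketenes to a 4-alkylidene beta-lactone (the diketene type).

Reading across the arrow, we see that C9-C2 forms and C8-O7 forms. C9-C8 drops to a single bond, and C2-O7 drops to a single bond as well. The right side shows a four-membered ring of three carbons and one oxygen, with a ring carbonyl, a methoxy group on a ring carbon, and an exocyclic double bond to the carbon that bears the methyl and methoxy groups.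

What could we say from the structures alone? The forecaster reasoned that the methoxy group on C9 should make that carbon a better nucleophile toward C2, but this reasoning is mistaken: methoxy pushes pi density toward the far carbon, C8, and it is the ketene oxygen that makes C9 nucleophilic. The forecaster expected the methyl and methoxy groups beyond C2 to blunt the electrophilicity of C2 slightly. The forecaster concluded that these two effects would partly cancel. The forecaster reasoned that trading two weak cumulene pi bonds for two new sigma bonds and a stabilized alkene should make the step clearly downhill. The forecaster expected the four-membered ring and the methyl and two methoxy groups to hold the energy release below what a simple exchange of bonds would suggest.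

So we have two questions on the board: how high is the climb, and how much energy comes back? To fix our terms, energies are given in electronic energy at ωB97M-V/def2-TZVP//B3LYP-D3(BJ)/def2-SVP in the gas phase, unless something else is named, and a barrier is counted from the separated molecules.

At the saddle point we find an 11.7 kcal/mol barrier in electronic energy above the separated molecules at ωB97M-V/def2-TZVP//B3LYP-D3(BJ)/def2-SVP in the gas phase. Concerning the climb itself, the blind forecast of 27.0 kcal/mol for the barrier in electronic energy above the separated molecules at ωB97M-V/def2-TZVP//B3LYP-D3(BJ)/def2-SVP in the gas phase was 15.3 kcal/mol too high.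

Now we keep the geometries and change the method. With the saddle point and the minima on both sides kept as optimised at B3LYP-D3(BJ)/def2-SVP, the barrier in electronic energy above the separated molecules in the gas phase comes to 8.4 kcal/mol at B3LYP-D3(BJ)/def2-SVP, 10.4 kcal/mol at B3LYP-D3(BJ)/def2-TZVP, 12.7 kcal/mol at M06-2X/def2-TZVP, 13.7 kcal/mol at ωB97X-D/def2-TZVP and 11.7 kcal/mol at ωB97M-V/def2-TZVP. Three comparisons start from the level that supplied the geometries. First, going from B3LYP-D3(BJ)/def2-SVP to B3LYP-D3(BJ)/def2-TZVP//B3LYP-D3(BJ)/def2-SVP, in electronic energy in the gas phase, raises the barrier, counted from the separated molecules, by 2.0 kcal/mol. Next, going from B3LYP-D3(BJ)/def2-SVP to M06-2X/def2-TZVP//B3LYP-D3(BJ)/def2-SVP, in electronic energy in the gas phase, raises the barrier, counted from the separated molecules, by 4.3 kcal/mol. Then, going from B3LYP-D3(BJ)/def2-SVP to ωB97X-D/def2-TZVP//B3LYP-D3(BJ)/def2-SVP, in electronic energy in the gas phase, raises the barrier, counted from the separated molecules, by 5.3 kcal/mol.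

Now we walk on to the end of the step, the lactone on the right.

The calculation gives a -50.9 kcal/mol reaction energy in electronic energy between the separate, relaxed molecules of the two sides at ωB97M-V/def2-TZVP//B3LYP-D3(BJ)/def2-SVP in the gas phase. The blind forecast of -20.0 kcal/mol for the reaction energy in electronic energy between the separate, relaxed molecules of the two sides at ωB97M-V/def2-TZVP//B3LYP-D3(BJ)/def2-SVP in the gas phase was 30.9 kcal/mol too high. The path has a -46.8 kcal/mol reaction energy in electronic energy between the minima at the two ends of the path at ωB97M-V/def2-TZVP//B3LYP-D3(BJ)/def2-SVP in the gas phase. The path also has a -43.6 kcal/mol reaction energy in electronic energy between the minima at the two ends of the path at B3LYP-D3(BJ)/def2-SVP in the gas phase.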